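`CC(=O)[C:4]#[N+:1][O-:8].C/[CH:7]=[N:6]/C`

An acetyl group sits on C4 of the nitrile oxide `CC(=O)[C:4]#[N+:1][O-:8]`: its carbonyl carbon is bonded directly to C4, and a methyl group completes it. Besides that group, C4 carries only N1, and N1 carries O8 at the end of the chain. In the imine `C/[CH:7]=[N:6]/C`, C7 bears a methyl group and one hydrogen, and N6 bears a methyl group. The two reacting atoms of the imine each have one methyl group on them.

What does the step make of these two molecules? The whole change as drawn is `CC(=O)[C:4]#[N+:1][O-:8].C/[CH:7]=[N:6]/C>>CC(=O)[C:4]1=[N:1][O:8][C@H:7](C)[N:6]1C`. As drawn, from left to right, this step is a 1,3-dipolar cycloaddition of a nitrile oxide to an imine.

Which new bonds does that call for? Two bonds form. C4-N6 joins the nitrile carbon to the imine nitrogen, and O8-C7 joins the oxygen to the imine carbon. No bond breaks as drawn, and every atom of both molecules stays in the product.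

What becomes of the bonds already there? C4-N1 is drawn triple in the nitrile oxide and double in the product `CC(=O)[C:4]1=[N:1][O:8][C@H:7](C)[N:6]1C`. N6-C7 drops to a single bond. The nitrile oxide is drawn with a formal positive charge on N1 and a formal negative charge on O8, while the product is drawn with no formal charges.

What does the product carry at those atoms? A single ring runs through C4, N1, O8, C7 and N6. The acetyl group stays on C4, outside that ring, and the methyl group stays on N6. C7 now bears O8, N6, its methyl group and its hydrogen, and it is drawn as a stereocentre of one defined configuration.

What holds the atoms at the saddle point? Both new bonds belong to this one step, and at its saddle point the reacting atoms form a ring of five atoms.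

How far have the two forming bonds come at that point, and where does this step stand among its like?

At B3LYP-D3(BJ)/def2-SVP in the gas phase: electronic energies, counted from the complex of the two partners; a bond's progress is the share made of its change in Wiberg bond order between the path's two ends. The barrier comes to 12.9 kcal/mol, the reaction energy to -27.5 kcal/mol. At the saddle point C4-N6 measures 2.00 Å (bond order 0.35) and O8-C7 measures 2.59 Å (bond order 0.12). At the saddle point the two forming bonds have come 22% of their way on the mean; its class, 35 steps computed alike, has a median of 24%, with eight of ten from 20% to 27%: this step lies inside that span. These steps split at their median reaction energy, -33.2 kcal/mol: the more downhill half has its saddle points at a median of 23%, the other half at 25%: in this class the bonds have come less far at the saddle points of the more downhill steps; this step is of the less downhill half. Three classes computed alike, in the order of their median reaction energies, each with that median and with the median of how far the bonds have come at its saddle points: 259 steps of the kind a 1,3-dipolar cycloaddition of an azomethine ylide to an alkene: -43.0 kcal/mol, 27%; this step's own class, 35 steps: -33.2 kcal/mol, 24%; 201 steps of the kind a loss of carbon dioxide from a 1,3,4-oxathiazol-2-one to a nitrile sulfide: +8.4 kcal/mol, 62%. On a next step of this step's class allow for 4 points to either side of the class's median: eight of ten or more of its steps lie within that; less far the more downhill that next step is.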